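In `N#C[C@@:8]12[CH:2]=[CH:11][C@@H:4]([CH2:5][CH2:6]1)[C:1]([N+](=O)[O-])=[C:7]2C(F)(F)F` a cyano group sits on the bridgehead C8, a trifluoromethyl group on its neighbour C7, and a nitro group on C1, which is bonded to the other bridgehead, C4. C1 and C7 carry the drawn double bond of the substituted bridge. A further bridge runs from C8 through C2 and C11 to C4, with its own double bond, and the third bridge is the two-carbon unit of C5 and C6.

The step runs `N#C[C@@:8]12[CH:2]=[CH:11][C@@H:4]([CH2:5][CH2:6]1)[C:1]([N+](=O)[O-])=[C:7]2C(F)(F)F>>N#C[c:8]1[cH:2][cH:11][cH:4][c:1]([N+](=O)[O-])[c:7]1C(F)(F)F.[CH2:5]=[CH2:6]`. As drawn, from left to right, this step is a retro-Diels-Alder loss of an alkene from a bicyclooctadiene to an arene. C8-C6 and C4-C5 break. C5-C6 rises to a double bond, and C5 and C6 leave as ethene. The six-membered ring through C8, C2, C11, C4, C1 and C7 remains as the ring of `N#C[c:8]1[cH:2][cH:11][cH:4][c:1]([N+](=O)[O-])[c:7]1C(F)(F)F`, with its three groups on C8, C7 and C1.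

The saddle point and the minima on both sides were optimised at B3LYP-D3(BJ)/def2-SVP in the gas phase, and every other level is a single point on those geometries. How high is the barrier, and how far does the number differ from one level to the next? Unless something else is named, an energy here is an electronic energy at B3LYP-D3(BJ)/def2-SVP in the gas phase, and a barrier is counted from the reactant at its lowest located minimum.

What does each of the other levels do to the barrier? With the functional kept and another basis set in its place, the calculation shows that going from B3LYP-D3(BJ)/def2-SVP to B3LYP-D3(BJ)/6-31G(d)//B3LYP-D3(BJ)/def2-SVP, in electronic energy in the gas phase, moves the barrier, counted from the reactant at its lowest located minimum, by 0.2 kcal/mol, which counts as about the same. With that same basis set and another functional, going from B3LYP-D3(BJ)/def2-SVP to M06-2X/6-31G(d)//B3LYP-D3(BJ)/def2-SVP, in electronic energy in the gas phase, raises the barrier, counted from the reactant at its lowest located minimum, by 6.0 kcal/mol. The two remaining levels share one basis set and differ in functional. For the first of them, going from B3LYP-D3(BJ)/def2-SVP to PBE0-D3(BJ)/def2-TZVP//B3LYP-D3(BJ)/def2-SVP, in electronic energy in the gas phase, raises the barrier, counted from the reactant at its lowest located minimum, by 5.1 kcal/mol. For the second, going from B3LYP-D3(BJ)/def2-SVP to ωB97X-D/def2-TZVP//B3LYP-D3(BJ)/def2-SVP, in electronic energy in the gas phase, raises the barrier, counted from the reactant at its lowest located minimum, by 8.2 kcal/mol.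

Which barriers stand behind those shifts? One set of structures, the saddle point and the minima on both sides as optimised at B3LYP-D3(BJ)/def2-SVP, gives a barrier in electronic energy above the reactant at its lowest located minimum in the gas phase of 26.7 kcal/mol at B3LYP-D3(BJ)/def2-SVP, 26.5 kcal/mol at B3LYP-D3(BJ)/6-31G(d), 32.7 kcal/mol at M06-2X/6-31G(d), 31.8 kcal/mol at PBE0-D3(BJ)/def2-TZVP and 34.9 kcal/mol at ωB97X-D/def2-TZVP.

And the two sides of the step, the reactant against the arene with ethene? The step has a 1.0 kcal/mol reaction energy in electronic energy between the separate, relaxed molecules of the two sides at B3LYP-D3(BJ)/def2-SVP in the gas phase. Beside it stands a 1.0 kcal/mol reaction energy in electronic energy between the separate, relaxed molecules of the two sides at B3LYP-D3(BJ)/6-31G(d)//B3LYP-D3(BJ)/def2-SVP in the gas phase. The calculation also gives a 6.6 kcal/mol reaction energy in electronic energy between the separate, relaxed molecules of the two sides at M06-2X/6-31G(d)//B3LYP-D3(BJ)/def2-SVP in the gas phase and a 6.8 kcal/mol reaction energy in electronic energy between the separate, relaxed molecules of the two sides at PBE0-D3(BJ)/def2-TZVP//B3LYP-D3(BJ)/def2-SVP in the gas phase. Last comes a 3.7 kcal/mol reaction energy in electronic energy between the separate, relaxed molecules of the two sides at ωB97X-D/def2-TZVP//B3LYP-D3(BJ)/def2-SVP in the gas phase.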